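To the forecaster, the two structures `[H]/[N:7]=[C:9](\C)[CH:4]([CH2:1]C)[NH:6]C` and `C[CH2:1][C:9](C)([NH2:7])/[CH:4]=[N:6]/C` looked like an exchange of roles between two neighbouring carbon atoms. The drawn structures show what has to happen. In the reactant C9 is the imine carbon, doubly bonded to N7, and C4 is a saturated carbon that bears the ethyl group through C1 and the methylamino nitrogen N6 with its hydrogen H6. In the product C4 is the imine carbon, doubly bonded to N6, and C9 is a saturated carbon that bears the ethyl group and the amino nitrogen N7. Two bonds form and two bonds break. C9-C1 forms and C1-C4 breaks, which moves the ethyl group from one carbon to its neighbour. N7-H6 forms and N6-H6 breaks, which moves the hydrogen from one nitrogen to the other.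

The forecaster reasoned that the two ends of the step are almost mirror images of each other electronically. It reasoned that the step should therefore have no lean toward either side. The forecaster pictured the migrating carbon C1 bridging the two carbons while H6 would be shared between the two nitrogens. The forecaster argued that an alkyl shift in a neutral molecule, with no cationic centre to drive it, should be intrinsically difficult. It reasoned that C1 would have to give up its old bond before the new one develops, and that the moving hydrogen could repay only part of that cost. From the near symmetry of the step the forecaster inferred a transition state about midway along the path. C1 was expected to stand at a stretched distance from C4, and H6 was expected to lie about equally distant from N6 and N7. The forecaster judged that nothing in the substituents would push the saddle point toward either end.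

The calculation begins with geometry. The reacting atoms form a ring of six atoms at the saddle point, and the path runs in one stage. For the hydrogen, the optimised structure starts with N6-H6 at 1.02 Å at the reactant end of the path. At the saddle point it has N6-H6 at 1.85 Å at the transition state and N7-H6 at 1.05 Å. The forecast of 1.30 Å for N7-H6 came out 0.25 Å too long. The ethyl group comes next. Its old bond is found with C1-C4 at 1.53 Å at the reactant end of the path. The saddle point shows C1-C4 at 1.90 Å at the transition state. On this distance, the forecast of 2.05 Å for C1-C4 came out 0.15 Å too long, which counts as a hit. The new carbon-carbon contact appears as C9-C1 at 2.28 Å.

How the changes are spread over the four bonds is a matter of bond orders; by bond order is meant the Wiberg bond order in the IAO basis, by charge the IAO charge, at B3LYP-D3(BJ)/def2-SVP. For the hydrogen transfer, N6-H6 has covered 88% of the way to its product bond order at the transition state, and N7-H6 has covered 84% of the way to its product bond order. For the ethyl shift, C1-C4 has covered 48% of the way to its product bond order, while C9-C1 has covered 25% of the way to its product bond order. As for the sequence, along the path N6-H6 and N7-H6 change together, and along the path C1-C4 changes before C9-C1. Over the whole set, the four forming and breaking bonds have made 62% of their change in bond order on average at the transition state. Regarding the place of the saddle point on the path, the blind forecast that the transition state would be central does not hold: the transition state is late.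

The energies remain, and a convention comes with them: unless something else is named, an energy here is an electronic energy at ωB97M-V/def2-TZVP on geometries from B3LYP-D3(BJ)/def2-SVP in the gas phase, and a barrier is counted from the minimum at the reactant end of the path. The two minima are separated by a 0.3 kcal/mol reaction energy in electronic energy between the minima at the two ends of the path at ωB97M-V/def2-TZVP//B3LYP-D3(BJ)/def2-SVP in the gas phase. For the climb to the saddle point, keeping the structures of the saddle point and of the minima on both sides as B3LYP-D3(BJ)/def2-SVP gave them, the barrier in electronic energy above the minimum at the reactant end of the path in the gas phase is 54.0 kcal/mol at B3LYP-D3(BJ)/def2-SVP, 57.1 kcal/mol at M06-2X/def2-TZVP and 58.2 kcal/mol at ωB97M-V/def2-TZVP. The blind forecast of 48.0 kcal/mol for the barrier in electronic energy above the minimum at the reactant end of the path at ωB97M-V/def2-TZVP//B3LYP-D3(BJ)/def2-SVP in the gas phase came out 10.2 kcal/mol too low.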